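Look first at what sits on the reacting atoms. In `[CH2:7]=[N+:1]=[N-:3]` one end is the methylene carbon C7, with its two hydrogens, and the other end is the bare terminal nitrogen N3, with N1 in the middle. In `Fc1c(F)c(F)c([C:9]#[CH:5])c(F)c1F` the triple bond has two different ends: C5 carries one hydrogen, and C9 carries a benzene ring with five fluorines on it, two of them on the ring carbons right next to the point of attachment.

These two molecules can join in two ways, and each way closes a five-membered ring. One way is `[CH2:7]=[N+:1]=[N-:3].Fc1c(F)c(F)c([C:9]#[CH:5])c(F)c1F>>Fc1c(F)c(F)c([C:9]2=[CH:5][CH2:7][N:1]=[N:3]2)c(F)c1F`: C7-C5 forms and N3-C9 forms, giving `Fc1c(F)c(F)c([C:9]2=[CH:5][CH2:7][N:1]=[N:3]2)c(F)c1F`. The substituted carbon C9 ends up on nitrogen, and this is the substituted carbon at nitrogen path. The other way is `[CH2:7]=[N+:1]=[N-:3].Fc1c(F)c(F)c([C:9]#[CH:5])c(F)c1F>>Fc1c(F)c(F)c([C:9]2=[CH:5][N:3]=[N:1][CH2:7]2)c(F)c1F`: C7-C9 forms and N3-C5 forms, giving `Fc1c(F)c(F)c([C:9]2=[CH:5][N:3]=[N:1][CH2:7]2)c(F)c1F`. Here C9 ends up on carbon, and this is the substituted carbon at carbon path. In both rings C7-N1 drops to a single bond and C5-C9 drops from a triple to a double bond.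

From the structures alone the forecaster reasoned that C7 would be the better nucleophile and would start bonding first. It reasoned that the fluorinated ring would pull electron density out of the triple bond and that C5 would be the end open to attack. The forecaster argued that bonding C7 to C9 would push the methylene against the fluorines next to the ring junction. The forecaster expected that the substituted carbon at nitrogen path would have the lower barrier. The forecaster guessed a size for the gap between the two barriers.

Energies are given in electronic energy at ωB97M-V/def2-TZVP//B3LYP-D3(BJ)/def2-SVP in the gas phase, unless something else is named, and a barrier is counted from the separated molecules. On the order of the two paths, the blind forecast that the substituted carbon at nitrogen path would have the lower barrier holds: the barrier in electronic energy above the separated molecules at ωB97M-V/def2-TZVP//B3LYP-D3(BJ)/def2-SVP in the gas phase on the substituted carbon at nitrogen path, 13.9 kcal/mol, is lower than that on the substituted carbon at carbon path, 15.6 kcal/mol. The blind forecast of 3.0 kcal/mol for the gap by which the substituted carbon at nitrogen path would lie below the other, both barriers taken in electronic energy above the separated molecules at ωB97M-V/def2-TZVP//B3LYP-D3(BJ)/def2-SVP in the gas phase, came out 1.3 kcal/mol too large, which counts as a hit.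

Between the two saddle points, the barrier in electronic energy above the separated molecules at ωB97M-V/def2-TZVP//B3LYP-D3(BJ)/def2-SVP in the gas phase of the substituted carbon at nitrogen path lies 1.7 kcal/mol below that of the substituted carbon at carbon path. The substituted carbon at nitrogen path is favoured over the substituted carbon at carbon path, of the paths computed. Turning to the finished rings, the reaction energy in electronic energy between the separate, relaxed molecules of the two sides at ωB97M-V/def2-TZVP//B3LYP-D3(BJ)/def2-SVP in the gas phase on the substituted carbon at carbon path, -57.8 kcal/mol, and that on the substituted carbon at nitrogen path, -56.8 kcal/mol, are about the same.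

What sets the two transition states apart? For how far each bond has come, the charges are IAO charges and the bond orders are of Wiberg's kind, in the IAO basis, at B3LYP-D3(BJ)/def2-SVP. The transition state is early in both paths. Across the pair, the two paths are about the same in the mean share of their change in bond order that the two forming bonds have made, the charge on C7 and the charge on N3, all at the transition state.

The two paths part company in the balance between their two new bonds: the synchronicity at the transition state of the substituted carbon at carbon path, 0.91, is larger than that at the transition state of the substituted carbon at nitrogen path, 0.67. On the substituted carbon at nitrogen path the two new bonds can be told apart, and C7-C5 is further along than N3-C9 at the transition state of the substituted carbon at nitrogen path.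

The two carbons of the old triple bond can be read at the same point. On the substituted carbon at nitrogen path the calculation shows C5 with a charge of -0.19 e at the transition state of the substituted carbon at nitrogen path and C9 with a charge of -0.07 e. On the substituted carbon at carbon path the optimised structure has C5 with a charge of -0.21 e at the transition state of the substituted carbon at carbon path and C9 with a charge of -0.07 e.

The last comparison is of the same two saddle points, where the barrier in electronic energy above the separated molecules at B3LYP-D3(BJ)/def2-SVP in the gas phase on the substituted carbon at nitrogen path, 10.2 kcal/mol, is lower than that on the substituted carbon at carbon path, 12.4 kcal/mol.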